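Start with the groups on the reacting atoms in this step: `CO[C@@H:4]([CH:7]=[CH2:1])[C@@H:6](C(F)(F)F)[CH:9]=[CH2:5]>>CO/[CH:4]=[CH:7]\[CH2:1][CH2:5]/[CH:9]=[CH:6]/C(F)(F)F`. C4 carries a methoxy group and a vinyl group made of C7 and C1. Its neighbour C6 carries a trifluoromethyl group and a second vinyl group, made of C9 and C5. What holds the two halves together on the left? The bond C4-C6. And what do you see on the right? C1 and C5 are now bonded to each other as two methylene carbons, and C4 and C6 have come apart. So C1-C5 forms and C4-C6 breaks. Look at the double bonds as well. C7-C4 rises to a double bond and C6-C9 rises to a double bond. C1-C7 drops to a single bond and C9-C5 drops to a single bond. The methoxy group and the trifluoromethyl group now each sit on a double bond, at opposite ends of the chain.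

The step drawn here, read from left to right, is a Cope rearrangement. At the transition state the reacting atoms form a ring of six atoms, in a boat.

Now three questions for you. How high is the barrier? From which starting point do you count it? And what becomes of the number when the level of theory changes?

You need a convention before any energy: the level is ωB97M-V/def2-TZVP//B3LYP-D3(BJ)/def2-SVP in the gas phase, the energies are given in electronic energy and a barrier is counted from the reactant at its lowest located minimum, unless something else is named. The calculation gives a 41.5 kcal/mol barrier at ωB97M-V/def2-TZVP//B3LYP-D3(BJ)/def2-SVP in the gas phase, in electronic energy, above the reactant at its lowest located minimum.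

Is that the one number for this saddle point? The path has a minimum at its reactant end, and that minimum is a starting point of its own. For the same saddle point you then have a 40.6 kcal/mol barrier at ωB97M-V/def2-TZVP//B3LYP-D3(BJ)/def2-SVP in the gas phase, in electronic energy, above the minimum at the reactant end of the path.

Now your third question. With the saddle point and the minima on both sides kept as optimised at B3LYP-D3(BJ)/def2-SVP, the barrier in electronic energy above the reactant at its lowest located minimum in the gas phase comes to 32.4 kcal/mol at B3LYP-D3(BJ)/def2-SVP, 34.8 kcal/mol at B3LYP/6-31G(d), 31.2 kcal/mol at B3LYP-D3(BJ)/def2-TZVP, 41.2 kcal/mol at ωB97X-D/def2-SVP and 41.5 kcal/mol at ωB97M-V/def2-TZVP. What does each change do to the number from the level that supplied the geometries? Take them one at a time. In electronic energy in the gas phase, the change from B3LYP-D3(BJ)/def2-SVP to B3LYP/6-31G(d)//B3LYP-D3(BJ)/def2-SVP raises the barrier, counted from the reactant at its lowest located minimum, by 2.4 kcal/mol. Next, in electronic energy in the gas phase, the change from B3LYP-D3(BJ)/def2-SVP to B3LYP-D3(BJ)/def2-TZVP//B3LYP-D3(BJ)/def2-SVP lowers the barrier, counted from the reactant at its lowest located minimum, by 1.2 kcal/mol. Last, in electronic energy in the gas phase, the change from B3LYP-D3(BJ)/def2-SVP to ωB97X-D/def2-SVP//B3LYP-D3(BJ)/def2-SVP raises the barrier, counted from the reactant at its lowest located minimum, by 8.8 kcal/mol.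

And where does the step lead? The step shows a reaction energy of -6.2 kcal/mol at B3LYP-D3(BJ)/def2-SVP in the gas phase, in electronic energy, between the minima at the two ends of the path. It has a reaction energy of -4.7 kcal/mol at ωB97M-V/def2-TZVP//B3LYP-D3(BJ)/def2-SVP in the gas phase, in electronic energy, between the minima at the two ends of the path.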